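`CCC(=O)[c:3]1[n:10][n:11][cH:8][n:7][n:1]1.[CH:4]#[CH:9]`

C3 carries the propanoyl group, and its ring neighbours are N1 and N10. C8, on the opposite side of the six-membered ring, carries a single hydrogen, and its ring neighbours are N7 and N11. C4 and C9, the two carbons of the alkyne, carry one hydrogen each. The step as drawn is `CCC(=O)[c:3]1[n:10][n:11][cH:8][n:7][n:1]1.[CH:4]#[CH:9]>>CCC(=O)[C@@:3]12[N:10]=[N:11][C@@H:8]([N:7]=[N:1]1)[CH:9]=[CH:4]2`. As drawn, from left to right, this step is a Diels-Alder reaction of an azine with an alkyne. Two bonds form, C3-C4 and C8-C9. N1-N7 rises to a double bond, and N10-N11 rises to a double bond. C3-N1, C3-N10, N7-C8 and N11-C8 each drop to a single bond. C4-C9 is drawn as a double bond in the product. Throughout, by bond order is meant the Wiberg bond order in the IAO basis.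

The forecaster reasoned that an alkyne without a donor substituent would be a weak partner, so the barrier should be moderate. It reasoned that the propanoyl group on C3 would help by lowering the unoccupied orbital of the ring. The forecaster judged that this group would obstruct the arriving alkyne carbon and draw frontier orbital density onto the carbonyl. C8 would stay open, with its orbital coefficient undiluted. C8-C9 should therefore run ahead of C3-C4. The forecaster reasoned that a charged intermediate would be implausible with an unactivated alkyne, so the path should run in one stage. The forecaster assumed a strongly exothermic process and a stiff, small alkyne. The transition state should then sit midway in bond formation, in a central position.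

Here the level is B3LYP-D3(BJ)/def2-SVP in the gas phase, energies are told in electronic energy and a barrier is measured from the complex of the two partners, save where something else is named. The bonds to watch in the calculation are C3-C4 and C8-C9: 2% of the way along the stretch of the path in which the bonds change, the electronic energy at B3LYP-D3(BJ)/def2-SVP in the gas phase lies 7.7 kcal/mol above the complex of the two partners; C3-C4 measures 2.59 Å (bond order 0.06), C8-C9 measures 2.65 Å (0.06).

Where does the transition state lie? The transition state comes at 42% of the stretch of the path in which the bonds change. The blind forecast that the transition state would be central does not hold: judged by how far the bond changes have come at the transition state, 30% on average (under 40% early, over 60% late), the transition state is early; the per cent of the stretch says where it lies on the way, which is another measure. At that saddle point, C8-C9 and C3-C4 are about equally far along at the transition state.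

How high does the path reach? The calculation gives a barrier of 19.0 kcal/mol at ωB97M-V/def2-TZVP//B3LYP-D3(BJ)/def2-SVP in the gas phase, in electronic energy, above the complex of the two partners. The path itself has a barrier of 16.2 kcal/mol at B3LYP-D3(BJ)/def2-SVP in the gas phase, in electronic energy, above the complex of the two partners. Concerning the height of the saddle, the blind forecast of 22.0 kcal/mol for the barrier in electronic energy above the complex of the two partners at B3LYP-D3(BJ)/def2-SVP in the gas phase was 5.8 kcal/mol too high.

Do the two new bonds change together or one after the other? The blind forecast that C8-C9 would change before C3-C4 along the path does not hold: along the path C8-C9 and C3-C4 change together. In the computed path, C3-C4 is half changed at 57% of the stretch of the path in which the bonds change, and C8-C9 is half changed at 57% of that stretch.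

How many stages does the path have? The blind forecast that the path would run in one stage holds: the path has a single stage.

Then, for C3-C4 and C8-C9, 100% of the way along the stretch of the path in which the bonds change, the electronic energy at B3LYP-D3(BJ)/def2-SVP in the gas phase lies 36.1 kcal/mol below the complex of the two partners; C3-C4 measures 1.55 Å (bond order 0.98), C8-C9 measures 1.54 Å (0.99). At 100% of that stretch the path is not yet at its end: the energy there lies 3.7 kcal/mol above the minimum at the product end of the path. The step has a reaction energy of -39.8 kcal/mol at B3LYP-D3(BJ)/def2-SVP in the gas phase, in electronic energy, between the minima at the two ends of the path.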